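`CC(=O)OC[C@:4]1([N:5](C)C)[N:1]=[N:7]1`

Start with what sits on the reacting carbon. C4 is a ring carbon with no hydrogen on it: it carries a dimethylamino group through N5, and a methylene that stands between C4 and the oxygen of an acetate ester. N5 bears two methyl groups and is outside the ring. Drawn with its labels, the step runs `CC(=O)OC[C@:4]1([N:5](C)C)[N:1]=[N:7]1>>CC(=O)OC[C:4][N:5](C)C.[N:1]#[N:7]`. The step drawn here, read from left to right, is a loss of dinitrogen from a diazirine to a carbene.

The ring in the reactant has three members, one carbon and two nitrogens, with a double bond between the two nitrogens. C4 is the ring carbon; N1 and N7 are the ring nitrogens, and each of them is bonded to C4 and to the other nitrogen and to nothing else. Neither ring nitrogen carries a substituent. Two bonds break, C4-N1 and C4-N7. Both are ring bonds, so the ring opens at its carbon and the nitrogen pair leaves as one molecule. N1-N7 is drawn double in the reactant and triple in the free dinitrogen on the right. C4-N5 is drawn single on both sides of the arrow. The two methyl groups on N5, the methylene, the ester oxygen and the acetyl group keep their bonds on both sides, and neither side carries a formal charge as drawn. New on the right is the carbene carbon: C4 now bears two substituents, N5 and the methylene.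

Gas phase, electronic energies, barriers from the reactant at its lowest located minimum; the geometries come from B3LYP-D3(BJ)/def2-SVP. 15.3 kcal/mol at B3LYP-D3(BJ)/def2-SVP, 12.4 kcal/mol at B3LYP-D3(BJ)/def2-TZVP: this step's barrier moves by -2.9 kcal/mol between the two. That move has a median of -4.3 kcal/mol in its class (53 steps computed alike) and runs from -5.3 kcal/mol to -3.4 kcal/mol in eight of ten: this step lies over the upper end of that span. Add the class's median to a barrier at B3LYP-D3(BJ)/def2-SVP: in eight of ten or more of these steps the sum lay within 1.0 kcal/mol of the barrier at B3LYP-D3(BJ)/def2-TZVP; on a next step of the class allow for as much. For this step the sum did not come within the allowance: 11.0 kcal/mol, 1.4 kcal/mol from its barrier at B3LYP-D3(BJ)/def2-TZVP; with nothing added the two barriers lie 2.9 kcal/mol apart; this step is one of the 53 steps counted.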